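What did the forecaster have to go on? It saw the drawn structures, the bonds that change, the level and the medium; it saw no number from the calculation. The reactant is `[H]/N=[CH:4]\[N:9]=[C:1]=[CH:5]C` and the product is `[H]/N=[CH:4]\[CH:5](C)[C:1]#[N:9]`. In the reactant C4, the carbon of the imine group, is bonded to N9, and N9, C1 and C5 stand in a cumulated row, with a methyl group on C5. In the product C4 is bonded to C5, and C1 and N9 make up a cyano group. So C4-N9 breaks and C4-C5 forms. The reacting atoms C4, N9, C1 and C5 make a ring of four atoms at the saddle point.

What has to be known to estimate a barrier from that alone? The forecaster pictured a four-centred arrangement with C4 partly bound to both N9 and C5. It reasoned that C5 is the nucleophilic end of the cumulated unit and that C4 is electrophilic, so that the new bond should have a polar, addition-like character. The forecaster argued that such a geometry would keep the barrier from climbing, though the small ring should cost something in its angles. The methyl group was thought to help as a donor and to hinder by its size, and the forecaster assumed that these two effects would cancel. On the look of the transition state, the forecaster reasoned that the energy released and the amount of bond reorganisation would balance, so that the saddle point should be central. It expected the forming bond to be long there and the breaking bond to be stretched somewhat less.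

Where do the two bonds stand at the saddle point? The calculation gives C4-N9 at 2.09 Å and C4-C5 at 2.33 Å at the transition state. A length alone says nothing on how much bonding is left, and for that a scheme must be named: the charges are IAO charges and the bond orders are of Wiberg's kind, in the IAO basis, at B3LYP-D3(BJ)/def2-SVP on the data set's geometries. By that scheme the calculation gives a bond order of 0.27 for C4-N9 at the transition state and a bond order of 0.24 for C4-C5. What of the two bonds inside the row? There the calculation gives a bond order of 1.31 for C5-C1 and a bond order of 2.27 for N9-C1. How far has each of the two main bonds come? C4-N9 has made 77% of its change in bond order, and C4-C5 has made 23% of its change in bond order. On the pair: on average the two forming and breaking bonds stand at 50% of their change in bond order. Is the picture a polar one? The calculation puts 0.19 e on C4, -0.30 e on C5 and -0.33 e on N9.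

How high is the saddle point? Before any energy the convention must be fixed: the level is B3LYP-D3/TZVP in the gas phase and the energies are given in electronic energy, unless something else is named; a barrier is counted from the reactant as the data set optimised it on its own. The energies are the RGD1 data set's own, at B3LYP-D3/TZVP; the set assigned the saddle point to this reaction with a trained classifier and reports no path followed from it at a DFT level; bond orders and charges are ours, at B3LYP-D3(BJ)/def2-SVP on the data set's geometries. The data set lists this step in the opposite direction: the side told here as the reactant is the one that it lists as the product, and the barrier told here is counted from the data set's own energies of the saddle point and of that side. With that settled, the calculation gives a barrier of 55.9 kcal/mol in electronic energy at B3LYP-D3/TZVP in the gas phase (above the reactant as the data set optimised it on its own). What does the step yield between the two sides? The calculation gives a reaction energy in electronic energy at B3LYP-D3/TZVP in the gas phase (between the molecules of the two sides, each as the data set optimised it on its own) that comes to -20.4 kcal/mol. For the way back it gives a 76.3 kcal/mol reverse barrier in electronic energy at B3LYP-D3/TZVP in the gas phase (above the product as the data set optimised it on its own).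

Now the verdicts, item by item. On the barrier: the blind forecast of 28.0 kcal/mol for the barrier in electronic energy at B3LYP-D3/TZVP in the gas phase (above the reactant as the data set optimised it on its own) came out 27.9 kcal/mol too low. On the look of the saddle point: the blind forecast that the transition state would be central holds: the transition state is central. On the breaking bond: the blind forecast of 1.90 Å for C4-N9 at the transition state came out 0.19 Å too short. On the forming bond: the forecast of 2.05 Å for C4-C5 came out 0.28 Å too short.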